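Which bonds have to be made and broken in `C[C:8](=[CH2:4])[C-:9](c1ccoc1)[N+:7](C)=[CH2:3]>>C[C:8]1=[C:9](c2ccoc2)[N:7](C)[CH2:3][CH2:4]1`, and where does this step stand within its class?

The step drawn here, read from left to right, is a 1,5-electrocyclisation of a C-vinyl azomethine ylide.

C3-C4 has to be made, the one new bond of the product, and no bond has to be broken outright. N7-C3 drops to a single bond, C8-C4 drops to a single bond, and C9-C8 rises to a double bond. The reactant is an open chain with five atoms in a row, C3, N7, C9, C8 and C4. It bears two formal charges on neighbouring atoms: plus on N7 and minus on C9. C3 is a methylene end doubly bonded to N7, and C4 is a methylene end doubly bonded to C8. N7 also bears a methyl group, C8 bears another methyl group, and C9 bears a furan ring. The product is a neutral five-membered ring with one nitrogen, N7, and four carbons. C3 and C4 are its two adjacent methylene groups, and the furan ring stands on the alkene carbon C9.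

One set of geometries, optimised at B3LYP-D3(BJ)/def2-SVP, serves both levels; the energies are electronic, in the gas phase; reaction energies are differences between the reactant and the product, each at its lowest located minimum. This step's reaction energy is -46.7 kcal/mol at M06-2X/def2-TZVP and -50.8 kcal/mol at ωB97M-V/def2-TZVP; that is a shift of -4.1 kcal/mol. For this class (169 counted steps), the median shift is -3.5 kcal/mol and eight of ten fall between -4.4 kcal/mol and -2.1 kcal/mol; among those counted, this step lies inside that span. Given a further step of the class, take 3.5 kcal/mol off the value at M06-2X/def2-TZVP, and the result estimates that step's reaction energy at ωB97M-V/def2-TZVP, with a margin of 1.4 kcal/mol, as far as that span reaches from the median; it is the shift's spread that the margin measures: how near either level comes to the true value is another matter. Applied to this step, the rule turns -46.7 kcal/mol into -50.2 kcal/mol (less 3.5 kcal/mol); the value computed at ωB97M-V/def2-TZVP is -50.8 kcal/mol; the two values lie 0.6 kcal/mol apart, inside the margin; without the median shift the two values lie 4.1 kcal/mol apart.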